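Start with the bonds that form and break in this step: `[Pd+:6]<-1(<-[P:5](c2ccccc2)(c2ccccc2)CC[P:1]1(c1ccccc1)c1ccccc1)[C@H:4](C(=O)OC)[CH2:3]c1cc2nc(-c3nccc(-c4ccccc4)c3)[nH]c2cc1>>[PdH+:6]<-1<-2(<-[P:1](CC[P:5]1(c1ccccc1)c1ccccc1)(c1ccccc1)c1ccccc1)<-[CH:4](=[CH:3]2c1cc2nc(-c3cc(ccn3)-c3ccccc3)[nH]c2cc1)C(OC)=O` As drawn, Pd6-H3 forms, and C3-H3 breaks; C3 joins Pd6 as part of the bound alkene. As drawn, the step is a beta-hydride elimination at cationic palladium. Before reading further, keep the drawing's convention in mind: an arrow in the drawing shows a ligand atom that lends electrons to the metal, and neighbouring carbons with arrows are held side-on as one unit. A neural network potential named OrbMol v2 supplied geometries and energies.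

The moving part is the chain on the metal. C4 sits on Pd6 and carries a methyl ester, while C3 carries H3 and a benzimidazole, and that ring system bears a pyridine with a phenyl group on it. In the starting complex Pd6 holds bis(diphenylphosphino)ethane. The whole bears a single positive charge, and the counterion was left out.

The drawing leaves some things open. What is H3 doing before it moves? At the start H3 and C3 are held by Pd6 in an agostic contact that is not drawn. Which atoms face each other across the metal? On Pd6, C4 lies opposite P5 at the start and the former H3 opposite P1 at the end, and no rearranged form was calculated. How do the substituents lie on the new alkene? At the end the two groups on the bound alkene stand on opposite sides of the double bond.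

Now follow the atoms through the three points, beginning with the hydrogen. C3-H3 passes from 1.17 Å at the start to 1.73 Å at the transition state, and Pd6-H3 is 1.59 Å at the transition state and 1.57 Å at the end. Next come the two carbons that hold the metal. Pd6-C3 is 2.34 Å at the start and 2.30 Å at the transition state, and Pd6-C4 goes from 2.05 Å at the start to 2.16 Å in the transition structure and to 2.30 Å at the end. The bond between those carbons tells the same story from inside the chain. At the start C4-C3 is 1.50 Å, at the saddle point 1.41 Å, at the end 1.37 Å. The phosphorus contacts come last. Pd6-P1 runs from 2.24 Å at the start to 2.33 Å at the transition state and to 2.35 Å at the end, and Pd6-P5 passes from 2.33 Å at the start to 2.27 Å at the transition state and to 2.23 Å at the end.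

Before the energies, a note on how they were made. OrbMol v2 aims to copy ωB97M-V/def2-TZVPD, and a small network trained at that level on like steps corrected its electronic energies. Zero-point energy is not part of the electronic energies, and a hydrogen moves in this step. Barriers start from the first minimum, as gas-phase electronic energy, save where noted. The step takes a climb of 6.1 kcal/mol in electronic energy to the saddle point and has 5.3 kcal/mol as the free energy of activation at 298 K and one atmosphere (low modes after Grimme). The barrier is that of one initial conformer. The end lies 2.6 kcal/mol above the start in electronic energy. The correction enters the electronic energy only, and the thermal terms are the potential's own. In free energy at 298 K, end minus start is 3.1 kcal/mol.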